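In the reaction `CN(C=O)[C:2](C)=[O:4].[CH4:9]>>CN(C=O)[C:2](C)([OH:4])[CH3:9]`, C2-C9 forms, O4-H9 forms, C9-H9 breaks and C2-O4 drops to a single bond. The steps classed with this one are steps that start from two molecules, taken from a public data set and computed anew; they share one pattern of bonds with it: a carbon-carbon bond forms, a hydrogen-oxygen bond forms, a carbon-hydrogen bond breaks and a carbon-oxygen double bond becomes a single bond. Membership goes by the changing bonds and by which of them share an atom, not by what else the molecules bear; the largest member has 10 non-hydrogen atoms. One partner, `C[C:2](=[O:4])N(C)C=O`, is an imide: a single nitrogen carries a methyl group, a formyl group and an acetyl group. The imide holds two carbonyl groups, and the acetyl one reacts: C2 is its carbon and O4 its oxygen. Beyond O4, the carbon C2 carries a methyl group and the imide nitrogen, while O4 is bonded to C2 alone. The other partner, `[CH4:9]`, is methane, in which C9 bears H9 and three further hydrogens. Neither molecule carries a formal charge. At the saddle point the reacting atoms C2, O4, H9 and C9 form a ring of four atoms. In the product `CN(C=O)[C:2](C)([CH3:9])[OH:4]`, C2 bears a hydroxyl group, made up of O4 and the former H9, and a new methyl group built on C9, beside its original methyl group and the nitrogen. In this class two molecules meet at the saddle point; its barriers here are measured from the separated molecules, at B3LYP-D3(BJ)/def2-SVP, gas phase, on that level's own geometries and harmonic frequencies. A barrier with zero-point energy is the electronic barrier plus the change in the energy that vibrations retain at absolute zero. This step has an electronic barrier of 79.5 kcal/mol; with zero-point energy it stands at 77.3 kcal/mol: a correction of -2.2 kcal/mol. Counted over 86 of the class's steps, the correction has a median of -2.0 kcal/mol; the middle four fifths reach from -2.9 kcal/mol to -1.0 kcal/mol; the step told here lies inside that range. The rule to carry over: electronic barrier less 2.0 kcal/mol gives the barrier with zero-point energy, within 1.0 kcal/mol for at least four in five counted steps. The rule's answer for this step is 77.5 kcal/mol, the calculated barrier 77.3 kcal/mol; they part by 0.2 kcal/mol: inside the margin.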